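Look at what sits on the reacting atoms in `C[CH:2]=[N+:9]=[N-:8]`: C2 carries a methyl group and a hydrogen and stands next to N9, and N8 closes the chain at its end. Now the partner, `CS[C:6](C)=[CH2:7]`. Here C6 carries a methyl group and a methylthio group, and C7 is a methylene end. What do you get when you join them? The right side of the drawing is `CS[C@:6]1(C)[N:8]=[N:9][C@H:2](C)[CH2:7]1`. Read it atom by atom. C2-C7 is a new bond, N8-C6 is a new bond, and C2-N9 and C7-C6 each drop to a single bond. The atoms C2, N9, N8, C6 and C7 now make up a five-membered ring, and the methyl and methylthio groups stay where they were, on C6, with the other methyl group on C2.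

As drawn, from left to right, this step is a 1,3-dipolar cycloaddition of a diazo compound to an alkene.

Where does the calculation come in? The saddle point and the minima on both sides were optimised at B3LYP-D3(BJ)/def2-SVP, and at that saddle point the reacting atoms form a ring of five atoms. Every other level you will meet today is a single point on those same geometries. So you have three questions to carry along. Which way does the barrier shift at each other level, and by how much? How high is the barrier at each level? And what is the reaction energy at each?

Unless something else is named, barriers are counted from the separated molecules and given in electronic energy, in the gas phase, at B3LYP-D3(BJ)/def2-SVP.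

Begin with the shifts, and take the levels in pairs. Going from B3LYP-D3(BJ)/def2-SVP to M06-2X/6-31G(d)//B3LYP-D3(BJ)/def2-SVP, in electronic energy in the gas phase, raises the barrier, counted from the separated molecules, by 1.8 kcal/mol. The next level swaps the basis set and nothing else. Going from B3LYP-D3(BJ)/def2-SVP to M06-2X/def2-TZVP//B3LYP-D3(BJ)/def2-SVP, in electronic energy in the gas phase, raises the barrier, counted from the separated molecules, by 5.6 kcal/mol. Now you turn to the other pair, which opens with PBE0-D3(BJ)/def2-SVP. Going from B3LYP-D3(BJ)/def2-SVP to PBE0-D3(BJ)/def2-SVP//B3LYP-D3(BJ)/def2-SVP, in electronic energy in the gas phase, moves the barrier, counted from the separated molecules, by 0.5 kcal/mol: the two values count as about the same. And its partner, with the same swap of basis set? Going from B3LYP-D3(BJ)/def2-SVP to PBE0-D3(BJ)/def2-TZVP//B3LYP-D3(BJ)/def2-SVP, in electronic energy in the gas phase, raises the barrier, counted from the separated molecules, by 1.7 kcal/mol.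

So how high is the barrier itself? Go through the levels in the same order, starting from the geometry's own. The barrier in electronic energy above the separated molecules in the gas phase, always with the saddle point and the minima on both sides as optimised at B3LYP-D3(BJ)/def2-SVP, comes to 9.6 kcal/mol at B3LYP-D3(BJ)/def2-SVP, 11.4 kcal/mol at M06-2X/6-31G(d), 15.2 kcal/mol at M06-2X/def2-TZVP, 9.1 kcal/mol at PBE0-D3(BJ)/def2-SVP and 11.3 kcal/mol at PBE0-D3(BJ)/def2-TZVP.

Now the third question, and the whole way from the two reactants to the ring. Starting once more from the geometry's own level, the calculation finds a reaction energy that comes to -37.1 kcal/mol between the separate, relaxed molecules of the two sides, in electronic energy at B3LYP-D3(BJ)/def2-SVP in the gas phase. Next in line stands a reaction energy that comes to -45.6 kcal/mol between the separate, relaxed molecules of the two sides, in electronic energy at M06-2X/6-31G(d)//B3LYP-D3(BJ)/def2-SVP in the gas phase. Then comes a reaction energy that comes to -38.2 kcal/mol between the separate, relaxed molecules of the two sides, in electronic energy at M06-2X/def2-TZVP//B3LYP-D3(BJ)/def2-SVP in the gas phase. With the other pair you meet a reaction energy that comes to -45.0 kcal/mol between the separate, relaxed molecules of the two sides, in electronic energy at PBE0-D3(BJ)/def2-SVP//B3LYP-D3(BJ)/def2-SVP in the gas phase. The list closes with a reaction energy that comes to -41.5 kcal/mol between the separate, relaxed molecules of the two sides, in electronic energy at PBE0-D3(BJ)/def2-TZVP//B3LYP-D3(BJ)/def2-SVP in the gas phase.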